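What barrier and what transition state does the exo path of `Br[C:1]([CH:2]=[CH2:8])=[CH2:3].Cc1ccc(C[CH:7]=[O:4])cc1>>Cc1ccc(C[C@@H:7]2[CH2:3][C:1](Br)=[CH:2][CH2:8][O:4]2)cc1` have? The forecaster reasoned that the carbonyl carbon C7 would be the electrophilic end of the carbon-oxygen double bond.

The step drawn here, read from left to right, is a hetero-Diels-Alder reaction of a diene with a heterodienophile. Partner A is `[CH2:8]=[CH:2][C:1](=[CH2:3])Br`, which bears C1, C2, C3 and C8, and partner B is `Cc1ccc(C[CH:7]=[O:4])cc1`, which bears O4 and C7. In the drawing, C3 is the methylene end attached to C1, the carbon that bears bromine, and C8 is the methylene end attached to C2. Two bonds form, C3-C7 and C8-O4, and they close a six-membered ring of O4, C7, C3, C1, C2 and C8. C3-C1, C2-C8 and C7-O4 drop to single bonds, and C1-C2 rises to a double bond. Bromine stays on C1, and C7 becomes the ring carbon next to O4, still carrying its benzyl arm.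

The forecaster thought that C3 would be the better nucleophilic terminus, so the C3-C7 bond should lead. It reasoned that O4 would have to reach the less activated terminus C8, so that bond should lag. The forecaster concluded that C3-C7 would be the shorter distance at the saddle point and that C8-O4 would be clearly longer. The forecaster judged that one bond fairly advanced and the other barely begun would make the transition state central overall. The forecaster argued that neither partner would be activated. It reasoned that the aldehyde carried only an alkyl group and that the bromine would give little conjugative help, so the orbital gap should be large. The forecaster inferred that such a gap would make the barrier hard to pass.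

The energies come next. The level is PBE0-D3(BJ)/def2-TZVP//B3LYP-D3(BJ)/def2-SVP in the gas phase, the energies are given in enthalpy and a barrier is counted from the separated molecules, unless something else is named. Over the whole step the calculation finds a reaction energy of -28.1 kcal/mol between the separate, relaxed molecules of the two sides, in enthalpy at PBE0-D3(BJ)/def2-TZVP//B3LYP-D3(BJ)/def2-SVP in the gas phase. The climb to the transition state can be split by partner. At the transition state, the 25.7 kcal/mol of electronic energy to distort partner A, the 14.5 kcal/mol of electronic energy to distort partner B and the electronic interaction energy of -22.7 kcal/mol between them add up to the barrier of 17.5 kcal/mol in electronic energy above the separated molecules at B3LYP-D3(BJ)/def2-SVP in the gas phase. Comparing the two partners, the electronic distortion energy of partner B at B3LYP-D3(BJ)/def2-SVP in the gas phase, 14.5 kcal/mol, is smaller than that of partner A, 25.7 kcal/mol. Back in enthalpy, the step has a barrier of 20.0 kcal/mol above the separated molecules, in enthalpy at PBE0-D3(BJ)/def2-TZVP//B3LYP-D3(BJ)/def2-SVP in the gas phase. The blind forecast of 28.0 kcal/mol for the barrier in enthalpy above the separated molecules at PBE0-D3(BJ)/def2-TZVP//B3LYP-D3(BJ)/def2-SVP in the gas phase proved 8.0 kcal/mol too high.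

Now the geometry. For the carbon-carbon bond, the optimised structure has C3-C7 at 2.04 Å at the transition state. The forecast of 2.05 Å for C3-C7 proved 0.01 Å too long, which counts as a hit. The path closes this bond with C3-C7 at 1.53 Å at the product end of the path. At the oxygen end, the same structure has C8-O4 at 2.05 Å at the transition state. The forecast of 2.45 Å for C8-O4 proved 0.40 Å too long. The ring is completed on this side with C8-O4 at 1.41 Å at the product end of the path.

What remains is the look of the transition state as a whole. By bond order is meant the Wiberg bond order in the IAO basis, at B3LYP-D3(BJ)/def2-SVP. The bonds drawn double in the reactants appear with C3-C1 with a bond order of 1.41 at the transition state, C2-C8 with a bond order of 1.49 and C7-O4 with a bond order of 1.45. The bond that becomes the double bond of the ring appears with C1-C2 with a bond order of 1.38. The two new bonds stand with C3-C7 with a bond order of 0.47 and C8-O4 with a bond order of 0.34. C3-C7 has covered 48% of the way to its product bond order, and C8-O4 has covered 35% of the way to its product bond order. The two forming bonds have made 41% of their change in bond order on average. The blind forecast that the transition state would be central holds: this is a central transition state.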